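Which bonds have to go in `C[C@H:7]1[CH:4]=[C:8](c2ccco2)[CH2:1][C:5](=O)[O:2]1>>C/[CH:7]=[CH:4]/[C:8](c1ccco1)=[CH2:1].O=[C:5]=[O:2]`? Two bonds break: C1-C5, which ties the ring methylene to the carbonyl carbon, and C7-O2, which ties the ring oxygen to the carbon that bears the methyl group. No pair of atoms that stands apart in the reactant ends up bonded. The rest of the change is a shift of double bonds: C1-C8 rises to a double bond, C4-C7 rises to a double bond, C8-C4 drops to a single bond, and O2-C5 rises to a double bond.

The drawing can be checked atom by atom. The reactant is a six-membered ring with one oxygen in it. Going round it from O2, one meets C5, which carries the carbonyl oxygen, then C1, then C8, which carries the furan ring, then C4, then C7, which carries the methyl group, and so back to O2. C8 and C4 share the ring's double bond. The fragment that leaves, C5 with its two oxygens, is carbon dioxide. The chain C1, C8, C4, C7 remains as the diene, with the furan ring on C8 and the methyl group on C7.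

The step drawn here, read from left to right, is a retro-hetero-Diels-Alder loss of carbon dioxide from a 3,6-dihydro-2-pyranone to a diene.

The drawing leaves three things open, and each has to be asked separately. How high is the barrier? Where along the path does the transition state lie? And do C1-C5 and C7-O2 change together, or one after the other?

An answer is worth something only if its measures are fixed. Bond orders are Wiberg bond orders in the IAO basis. Energies are given in electronic energy at B3LYP-D3(BJ)/def2-SVP in the gas phase, unless something else is named, and a barrier is counted from the minimum at the reactant end of the path.

At any point on the path, three things have to be read: the energy, and the length and the bond order of each breaking bond. Take a point on the climb, and look at the bond from the ring oxygen to C7 beside the bond from C1 to the carbonyl carbon. 27% into the stretch of the path in which the bonds change, the electronic energy at B3LYP-D3(BJ)/def2-SVP in the gas phase stands at 26.3 kcal/mol above the minimum at the reactant end of the path; C1-C5 is 1.56 Å long (bond order 0.89), C7-O2 is 1.94 Å long (0.56).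

Now the top of the path: where is it? The transition state lies at 52% of the stretch of the path in which the bonds change. That is a place on the path, and the bonds themselves have to be asked as well. What position do they give it? Judged by how far the bond changes have come, the transition state is central.

How high is that top? The climb comes out as a barrier in electronic energy above the minimum at the reactant end of the path at B3LYP-D3(BJ)/def2-SVP in the gas phase that comes to 31.8 kcal/mol. Beside it stands a barrier in electronic energy above the minimum at the reactant end of the path at ωB97M-V/def2-TZVP//B3LYP-D3(BJ)/def2-SVP in the gas phase that comes to 38.2 kcal/mol.

Next comes the matter of sequence, which a single barrier cannot answer by itself. Is this one event or two? Along the path the bonds change in one stage. And which of the two breaking bonds is in front? Along the path C1-C5 lags behind C7-O2. How wide is the gap between them? C7-O2 is half changed at 35% of the stretch of the path in which the bonds change, and C1-C5 is half changed at 67% of that stretch.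

One question remains: what is left to happen on the far side of the top? The same two bonds are the ones to look at there. 76% into the stretch of the path in which the bonds change, the electronic energy at B3LYP-D3(BJ)/def2-SVP in the gas phase stands at 27.5 kcal/mol above the minimum at the reactant end of the path; C1-C5 is 2.01 Å long (bond order 0.33), C7-O2 is 2.48 Å long (0.06). At 76% of that stretch the path is not yet at its end: the energy there lies 24.8 kcal/mol above the minimum at the product end of the path. The calculation finds a reaction energy in electronic energy between the minima at the two ends of the path at B3LYP-D3(BJ)/def2-SVP in the gas phase that comes to 2.7 kcal/mol.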